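The first side holds two molecules. One is the ketene `C=C=O`, with labels `[O:2]=[C:4]=[CH2:8]`: oxygen O2 is doubly bonded to carbon C4, and C4 is doubly bonded to the methylene carbon C8. The other is the amidine `[H]/N=C/N`, with labels `[H]/[N:1]=[CH:6]/[NH2:3]`: carbon C6 bears one hydrogen, a double bond to the imine nitrogen N1 and a single bond to the amino nitrogen N3. What does the opening step change? Between its two sides, in step 1 C8-C6 and C4-N3 form and N3-C6 breaks.

What molecule does that give? It gives one molecule, `[H]/N=C/CC(N)=O`, with labels `[H]/[N:1]=[CH:6]/[CH2:8][C:4](=[O:2])[NH2:3]`. Read it from the imine side: N1 is doubly bonded to C6, C6 is bonded to C8, C8 to C4, and C4 bears O2 and the amino nitrogen N3. The two carbons of the ketene now stand between C6 and N3, which were neighbours in the amidine. C8-C4 drops to a single bond as drawn, and C4 with O2 and N3 makes a primary amide group. N1 keeps its hydrogen and its double bond to C6.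

What shape does the saddle point of this step have? Five atoms have bonds that change here: C6, C8, C4, N3 and O2. Four of them, C6, C8, C4 and N3, form a ring at the saddle point. O2 lies outside that ring, on C4.

How long are the three bonds that form or break? The optimised structure has C8-C6 at 1.90 Å and C4-N3 at 1.57 Å and N3-C6 at 1.65 Å at the saddle point of step 1.

How much bonding do these lengths carry? On the measures used: the charges are IAO charges and the bond orders are of Wiberg's kind, in the IAO basis, at B3LYP-D3(BJ)/def2-SVP on the data set's geometries. Around the ring the calculation finds a C8-C6 bond order of 0.54 at the saddle point of step 1, a C4-N3 bond order of 0.76 and an N3-C6 bond order of 0.69. The ketene's own two bonds come with a C8-C4 bond order of 1.16 and a C4-O2 bond order of 1.88.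

What is a label worth when it is carried into the next step?

One atom, one label, from the first structure to the last: that is our bookkeeping. Among like atoms of a molecule the calculations do not say which one carries a label on.

What does `[H]/[N:1]=[CH:6]/[CH2:8][C:4]([NH2:3])=[O:2]` offer a second step? The amide carbon C4 holds N3. On the other side of C8 stands the imine pair, C6 doubly bonded to N1. By the computed structures, in step 2 C4-N1 and N3-C6 form and C4-N3 breaks.

What molecule does that give? It gives `NC1CC(=O)N1`, with labels `[O:2]=[C:4]1[NH:1][CH:6]([NH2:3])[CH2:8]1`. This molecule is drawn with a ring of four atoms. Its members are C4, N1, C6 and C8. C4 is bonded to N1 and to C8 and bears O2 outside the ring. C6 is bonded to N1 and to C8 and bears the amino nitrogen N3 outside the ring. C6-N1 drops to a single bond as drawn. The amide group is now part of the ring, with N1 as its nitrogen, and N3 is an amine nitrogen on C6. N1 has one hydrogen and N3 has two, on both sides of this step.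

Which atoms make the ring at the saddle point here? The four reacting atoms do: C4, N3, C6 and N1. C8 is not among them.

What do lengths and bond orders look like in that ring? The geometry shows C4-N3 at 1.76 Å and C4-N1 at 2.17 Å and N3-C6 at 1.62 Å at the saddle point of step 2. The three bonds that form or break have a C4-N3 bond order of 0.58, a C4-N1 bond order of 0.34 and an N3-C6 bond order of 0.75. The imine pair shows a C6-N1 bond order of 1.23.

What has changed when the two steps are laid end to end?

From the first structure to the last, by the labels: C8-C6 and C4-N1 are there at the end and were not at the start; C4-N3 forms and breaks again on the way; N3-C6 breaks and forms again on the way.

Is there a shorter chain of steps between these two ends, one that leaves N3 where it is drawn at the beginning? The two computed entries do not say.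

How high do the saddle points and the products of this chain of steps lie?

What is given here are electronic energies, without zero-point or thermal corrections, at B3LYP-D3/TZVP in the gas phase, and a barrier counts from the side before its step, each molecule optimised on its own. The RGD1 data set reports no path followed from any of these saddle points at a DFT level: it tied each to its reaction by a trained classifier; the energies, at B3LYP-D3/TZVP, are the set's; the bond orders and charges, at B3LYP-D3(BJ)/def2-SVP on its geometries, are ours. The data set lists step 2 in the opposite direction: there the side told here as the reactant is listed as the product, and the barrier told here is counted from the data set's own energies of the saddle point and of that side.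

No number here says that a molecule would take this road. Each step stands in the data set as an entry of its own, and we have laid them end to end: one entry's product is the next entry's reactant, and its energies in the two entries agree within 0.05 kcal/mol. Step by step, in kcal/mol from the starting molecules, a minus sign for below: barrier 47.5, saddle point 47.5, product -30.0; barrier 76.0, saddle point 46.0, product -21.4.

Of the two barriers, step 2 has the largest barrier, 76.0 kcal/mol, which is also the largest rise to any later saddle point: judged by electronic energy, it is the slowest step of this chain. The highest point of this chain, the saddle point of step 1, does not belong to its slowest step: the largest barrier is step 2's. As for the top of the profile, no point of this chain lies higher than the saddle point of step 1, 47.5 kcal/mol above the starting molecules. For the closing side, the end of this chain lies 21.4 kcal/mol below the starting molecules. On the rise inside the profile, the largest rise of this chain, 76.0 kcal/mol, runs from the product of step 1 to the saddle point of step 2. For the height of the saddle point of step 2: the product of step 1 lies 30.0 kcal/mol below the starting molecules; step 2's barrier is 76.0 kcal/mol; so its saddle point lies 46.0 kcal/mol above the starting molecules.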